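Groups at the reacting atoms, as drawn: `CN=[C:7]=[N:8]C` has a central carbon C7 bonded to two nitrogens, N8 and an unlabelled one, each carrying a methyl group, and `c1coc([C:4](=[O:1])[OH:5])n1` has its carboxylic acid carbon C4 attached to an oxazole ring, at the ring carbon between oxygen and nitrogen. On the product side stands `C/N=[C:7](/[NH:8]C)[O:1][C:4](c1ncco1)=[O:5]`. The step drawn here, read from left to right, is an addition of a carboxylic acid to a carbodiimide over a ring of six, giving the O-acylisourea.

In the acid, C4 bears O1 as the carbonyl oxygen and O5 as the hydroxyl oxygen, with H5 on O5. In the carbodiimide, C7 has one double bond to N8 and another to the unlabelled nitrogen. All atoms of both reactants stand in the one product molecule. Two bonds are new on the product side: C7-O1 and N8-H5. One is gone: O5-H5. H5 passes from O5 to N8. C4-O5 rises to a double bond, and O5 is the carbonyl oxygen of the product. O1-C4 drops to a single bond, and O1 links C4 to C7. N8-C7 drops to a single bond, and N8 carries its methyl group and the former H5. In the product, C7 has three partners: O1, N8 and the unlabelled nitrogen, the last by a double bond.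

Only the level of the energy changes: the geometries are those of B3LYP-D3(BJ)/def2-SVP; reaction energies are differences between the separate, relaxed molecules of the two sides; all energies are electronic energies in the gas phase. This step's reaction energy reads -21.1 kcal/mol at B3LYP-D3(BJ)/def2-SVP and -18.7 kcal/mol at ωB97M-V/def2-TZVP; the shift is +2.4 kcal/mol. Within the class, over 49 counted steps, the same change of level shifts the reaction energy by +2.3 kcal/mol in the median, by +2.0 kcal/mol to +3.1 kcal/mol in eight of ten; this step, one of those counted, lies inside that span. For a further step of this class, the reaction energy at ωB97M-V/def2-TZVP is estimated as the one at B3LYP-D3(BJ)/def2-SVP plus 2.3 kcal/mol, with a margin of 0.8 kcal/mol (how far the span above reaches from its median); the margin is on the shift between the two levels alone, not on how accurate either level is. Applied to this step, the rule turns -21.1 kcal/mol into -18.8 kcal/mol (plus 2.3 kcal/mol), against -18.7 kcal/mol at ωB97M-V/def2-TZVP; 0.1 kcal/mol apart, inside the margin.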